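The forecaster could see the drawn structures, the list of bonds that change, and the method that would be applied; no energy, no distance and no bond order from the calculation lay before it. The reactant is `COCC=O`, with labels `O=C[CH2:1][O:6][CH3:4]`. C1 carries H1 and stands between the aldehyde carbon and the ether oxygen O6. On the other side of O6 stands the methyl carbon C4, which carries H4. The products are `[CH2:4]=[O+:6][CH:1]=C[O-]` and `[H][H]`. In this step C1-H1 breaks, C4-H4 breaks and H4-H1 forms. The reacting atoms C1, H1, H4, C4 and O6 close a ring of five atoms at the transition state. As drawn, the organic product bears a positive formal charge on O6 and a negative one on the former aldehyde oxygen.

The forecaster reasoned that the loss of both hydrogens would have to be made good by O6 on the side of C4 and by the aldehyde group on the side of C1. It thought that a charge-separated product would be costly in the gas phase. The forecaster concluded that the saddle point should therefore lie toward the product side, with both bonds from carbon to hydrogen stretched. It reasoned that a cyclic loss of molecular hydrogen would carry a high barrier of its own, and it expected the costly product to add to that. On the two breaking bonds, the forecaster argued that C4 would release its hydrogen more reluctantly because it lacks the help of the aldehyde group. It expected C4-H4 to be the longer of the two at the transition state and C1-H1 the shorter.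

Now the geometry of the calculation. The starting minimum has a C4-H4 distance of 1.11 Å at the reactant end of the path and a C1-H1 distance of 1.11 Å. The calculation gives, for the saddle point, H4-H1 at 0.87 Å and C4-H4 at 1.75 Å and C1-H1 at 1.89 Å at the transition state. For the new bond, the far end of the path shows an H4-H1 distance of 0.77 Å at the product end of the path. Between the two breaking bonds, C4-H4 at the transition state, 1.75 Å, is shorter than C1-H1, 1.89 Å. The guess that C4-H4 would be the longer of the two did not hold.

How far has each bond changed at that point? A convention is needed here: bond orders are Wiberg bond orders in the IAO basis and charges are IAO charges, at B3LYP-D3(BJ)/def2-SVP. By this count, H4-H1 stands at 72% of its change in bond order at the transition state, and C4-H4 stands at 74% of its change in bond order. For the remaining bond, C1-H1 stands at 79% of its change in bond order. Over all of them, the three forming and breaking bonds have made 75% of their change in bond order on average. The calculation also gives a synchronicity of 0.97 at the transition state, and the path runs in one stage. The bond between C4 and O6 is drawn single in the reactant and double in the product, as is the bond between C1 and the aldehyde carbon, while the bond from the aldehyde carbon to its oxygen goes from double to single; the calculation gives a C4-O6 bond order of 1.25 at the transition state. The charges on the two hydrogens can be followed as well. H4 starts as H4 with a charge of 0.11 e at the reactant end of the path, and H1 as H1 with a charge of 0.13 e. The saddle point has H4 with a charge of -0.01 e at the transition state and H1 with a charge of 0.00 e.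

The energies need their own convention: unless something else is named, an energy here is an electronic energy at ωB97M-V/def2-TZVP on geometries from B3LYP-D3(BJ)/def2-SVP in the gas phase, and a barrier is counted from the minimum at the reactant end of the path. The calculation gives a barrier of 82.6 kcal/mol in electronic energy above the minimum at the reactant end of the path at ωB97M-V/def2-TZVP//B3LYP-D3(BJ)/def2-SVP in the gas phase. Across the whole step it gives a reaction energy of 78.8 kcal/mol in electronic energy between the minima at the two ends of the path at ωB97M-V/def2-TZVP//B3LYP-D3(BJ)/def2-SVP in the gas phase.

The guesses can now be taken one by one. On the place of the saddle point along the path: the blind forecast that the transition state would be late holds: this is a late transition state. On the height of the climb: the blind forecast of 95.0 kcal/mol for the barrier in electronic energy above the minimum at the reactant end of the path at ωB97M-V/def2-TZVP//B3LYP-D3(BJ)/def2-SVP in the gas phase came out 12.4 kcal/mol too high. On the methyl side: the blind forecast of 1.55 Å for C4-H4 at the transition state came out 0.20 Å too short. On the side next to the aldehyde group: the forecast of 1.45 Å for C1-H1 came out 0.44 Å too short.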